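Let us start with what is drawn on the board, `N#CC[CH2:2][N+:6]#[C-:9]>>N#CC[CH2:2][C:9]#[N:6]`. C2 is a methylene carbon: two hydrogens, one bond to the isocyanide nitrogen N6, and one bond to a further methylene group that carries a cyano group at the far end of the chain. N6 bears the formal positive charge, and the terminal carbon C9 bears the formal negative charge. In the product `N#CC[CH2:2][C:9]#[N:6]` the same C2 sits on C9. So C2-N6 breaks, C2-C9 forms, and the triple bond between C9 and N6 stays drawn as a triple bond.

Before we look at any energy, here is how a forecaster who saw only these structures went about it. The forecaster pictured C2 bridging N6 and C9 at the saddle point, with some positive character on the migrating carbon. It reasoned that the remote cyano group should work against that charge and push the barrier up a little. The forecaster saw no group on C2 that could help the bridged arrangement, so it expected a high climb. For the reaction energy, the forecaster argued that a nitrile has ordinary valences while the isocyanide carries separated formal charges, so the step should release energy.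

Now we need a convention: barriers are counted from the reactant at its lowest located minimum; unless something else is named they are given in electronic energy, in the gas phase, at ωB97M-V/def2-TZVP//B3LYP-D3(BJ)/def2-SVP. For the migration of C2 we then write down a barrier in electronic energy above the reactant at its lowest located minimum at ωB97M-V/def2-TZVP//B3LYP-D3(BJ)/def2-SVP in the gas phase that comes to 38.2 kcal/mol. On the height of that climb, the blind forecast of 38.0 kcal/mol for the barrier in electronic energy above the reactant at its lowest located minimum at ωB97M-V/def2-TZVP//B3LYP-D3(BJ)/def2-SVP in the gas phase was 0.2 kcal/mol too low, which counts as a hit. The two sides of the arrow are separated by a reaction energy in electronic energy between the separate, relaxed molecules of the two sides at ωB97M-V/def2-TZVP//B3LYP-D3(BJ)/def2-SVP in the gas phase that comes to -20.3 kcal/mol. The blind forecast of -22.0 kcal/mol for the reaction energy in electronic energy between the separate, relaxed molecules of the two sides at ωB97M-V/def2-TZVP//B3LYP-D3(BJ)/def2-SVP in the gas phase was 1.7 kcal/mol too low, which counts as a hit.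

What do other levels give on the same geometries? Side by side, the barrier in electronic energy above the reactant at its lowest located minimum in the gas phase, always with the saddle point and the minima on both sides as optimised at B3LYP-D3(BJ)/def2-SVP, comes to 44.0 kcal/mol at B3LYP-D3(BJ)/def2-SVP, 40.7 kcal/mol at B3LYP-D3(BJ)/6-31G(d), 40.2 kcal/mol at M06-2X/6-31G(d), 40.5 kcal/mol at ωB97X-D/6-311+G(d,p) and 38.2 kcal/mol at ωB97M-V/def2-TZVP. Measured against the geometry's own level, going from B3LYP-D3(BJ)/def2-SVP to B3LYP-D3(BJ)/6-31G(d)//B3LYP-D3(BJ)/def2-SVP, in electronic energy in the gas phase, lowers the barrier, counted from the reactant at its lowest located minimum, by 3.3 kcal/mol. With another functional, going from B3LYP-D3(BJ)/def2-SVP to M06-2X/6-31G(d)//B3LYP-D3(BJ)/def2-SVP, in electronic energy in the gas phase, lowers the barrier, counted from the reactant at its lowest located minimum, by 3.7 kcal/mol. And finally, going from B3LYP-D3(BJ)/def2-SVP to ωB97X-D/6-311+G(d,p)//B3LYP-D3(BJ)/def2-SVP, in electronic energy in the gas phase, lowers the barrier, counted from the reactant at its lowest located minimum, by 3.4 kcal/mol.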